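Structures first. Here is the step: `C[Si](C)(C)Oc1ccc[n:3][c:1]1[N:7]=[N+:4]=[N-:6]>>C[Si](C)(C)Oc1ccc[n:3]2[c:1]1[n:7][n:4][n:6]2`. C1 carries the azide chain through N7. C1 also sits next to the ring nitrogen N3. The ring carbon on the other side of C1 carries the trimethylsilyloxy group. N6 is the far end of the azide chain. I commit to the connection: N3-N6 forms, and a new ring closes. No bond is drawn as breaking. I count the product's rings: a five-membered ring fused to a six-membered one. The siloxy group stays where it was.

As drawn, from left to right, this step is an azide-tetrazole ring closure.

What height belongs on this climb? The forecaster pictured the lone pair of N3 attacking N6. It reasoned that bending the azide chain toward N3 would cost energy. It reasoned that the growing tetrazole ring would pay some of that back. The forecaster judged that the siloxy group should have a small effect on the barrier. And the energy balance? The forecaster reasoned that the six-membered ring would give up some stabilisation at N3. It expected the tetrazole and the new bond to outweigh that loss. The closure should release energy overall.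

Now I need a real number. Unless something else is named, an energy here is an electronic energy at ωB97M-V/def2-TZVP on geometries from B3LYP-D3(BJ)/def2-SVP in the gas phase, and a barrier is counted from the reactant at its lowest located minimum. The calculation finds a 19.0 kcal/mol barrier in electronic energy above the reactant at its lowest located minimum at ωB97M-V/def2-TZVP//B3LYP-D3(BJ)/def2-SVP in the gas phase. On the height of the climb, the blind forecast of 20.0 kcal/mol for the barrier in electronic energy above the reactant at its lowest located minimum at ωB97M-V/def2-TZVP//B3LYP-D3(BJ)/def2-SVP in the gas phase lies 1.0 kcal/mol over the calculated value and counts as a hit.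

Next, the starting point of the count. The other count comes to a 19.0 kcal/mol barrier in electronic energy above the minimum at the reactant end of the path at ωB97M-V/def2-TZVP//B3LYP-D3(BJ)/def2-SVP in the gas phase.

Now I hold the geometries and change the level. On the geometries optimised at B3LYP-D3(BJ)/def2-SVP, the saddle point's and those of the minima on both sides, the barrier in electronic energy above the reactant at its lowest located minimum in the gas phase comes to 18.0 kcal/mol at B3LYP-D3(BJ)/def2-SVP, 19.9 kcal/mol at M06-2X/6-31G(d), 18.3 kcal/mol at PBE0-D3(BJ)/def2-SVP and 19.0 kcal/mol at ωB97M-V/def2-TZVP. I take the two shifts in turn. In electronic energy in the gas phase, the change from B3LYP-D3(BJ)/def2-SVP to M06-2X/6-31G(d)//B3LYP-D3(BJ)/def2-SVP raises the barrier, counted from the reactant at its lowest located minimum, by 1.9 kcal/mol. In electronic energy in the gas phase, the change from B3LYP-D3(BJ)/def2-SVP to PBE0-D3(BJ)/def2-SVP//B3LYP-D3(BJ)/def2-SVP moves the barrier, counted from the reactant at its lowest located minimum, by 0.3 kcal/mol, which counts as about the same.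

Where does the step lead? The path ends with a -7.3 kcal/mol reaction energy in electronic energy between the minima at the two ends of the path at ωB97M-V/def2-TZVP//B3LYP-D3(BJ)/def2-SVP in the gas phase. I also note a -7.3 kcal/mol reaction energy in electronic energy between the separate, relaxed molecules of the two sides at ωB97M-V/def2-TZVP//B3LYP-D3(BJ)/def2-SVP in the gas phase. I write down a -2.6 kcal/mol reaction energy in electronic energy between the minima at the two ends of the path at B3LYP-D3(BJ)/def2-SVP in the gas phase. The blind forecast of -8.0 kcal/mol for the reaction energy in electronic energy between the separate, relaxed molecules of the two sides at ωB97M-V/def2-TZVP//B3LYP-D3(BJ)/def2-SVP in the gas phase lies 0.7 kcal/mol under the calculated value and counts as a hit.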